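`Fc1ccc([C@@H:2]2[CH2:5][CH:1]=[N:4]2)cc1>>Fc1ccc(/[CH:2]=[N:4]/[CH:1]=[CH2:5])cc1`

`C1CC1[C@H:2]1[N:4]=[CH:1][CH2:5]1>>C1CC1/[CH:2]=[N:4]/[CH:1]=[CH2:5]`

The two reactions shown share their class: either one, taken from left to right as drawn, is a four-electron ring opening of a 1-azetine.

The one change between the two drawings stands on C2: the 4-fluorophenyl member has a 4-fluorophenyl group there, and the cyclopropyl member has a cyclopropyl group. On the left-hand side of each reaction is a four-membered ring made of C2, C5, C1 and N4. C2 carries the group, C5 is a methylene carbon, and C1 is joined to N4 by a double bond. On the right-hand side the ring is gone, and an open chain runs from C2 through N4 and C1 to C5. The bond changes are the same in both members. C5-C2 breaks. C1-N4 drops to a single bond. N4-C2 rises to a double bond. C5-C1 rises to a double bond, and C5 ends up as the methylene carbon at the end of the chain. In both members the changed group sits directly on C2, an atom whose bonds change, and it stays there on each side. On the left-hand side C2 is the ring carbon bonded to N4 and C5. On the right-hand side C2 is the carbon of the N4-C2 double bond, at the other end of the chain from C5.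

Which member has the lower, that is the more negative, reaction energy is said only for differences above 1.0 kcal/mol; only the kind of energy changes; level and medium stay B3LYP-D3(BJ)/def2-SVP and the gas phase; right-hand side less left-hand side, taken between the reactant and the product, each at its lowest located minimum: that is either member's reaction energy; the same structures, optimised at B3LYP-D3(BJ)/def2-SVP, are used for both kinds of energy, and the harmonic frequencies come from that level; a molecule's zero-point-corrected energy takes in, beside the electronic energy, the energy that its harmonic vibrations keep at absolute zero.

In electronic energy, -16.2 kcal/mol is computed as the reaction energy of the 4-fluorophenyl member, -12.0 kcal/mol as that of the cyclopropyl member; the difference comes to 4.2 kcal/mol, and the lower value belongs to the 4-fluorophenyl member.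

Taken in the zero-point-corrected energy, the reaction energy is -17.0 kcal/mol in the 4-fluorophenyl member's case and -13.1 kcal/mol in the cyclopropyl member's; the two differ by 3.9 kcal/mol, with the 4-fluorophenyl member the lower.

The difference, the cyclopropyl member's reaction energy less the 4-fluorophenyl member's, is what a formal exchange would cost or give: the cyclopropyl member's reaction forwards together with the 4-fluorophenyl member's backwards.

From electronic energy to the zero-point-corrected energy, -0.8 kcal/mol is the shift of the 4-fluorophenyl member's reaction energy and -1.1 kcal/mol that of the cyclopropyl member's; the difference was +4.2 kcal/mol and becomes +3.9 kcal/mol: a change of 0.3 kcal/mol.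

From 264 reactions of this class 313 pairs were formed and counted: a pair's difference changes by a median of 0.2 kcal/mol, against 0.9 kcal/mol for a reaction energy alone, both as sizes; in eight pairs out of ten the change is 0.3 kcal/mol or less; for the 232 pairs that can be ranked in electronic energy, the ranking in the zero-point-corrected energy is the same in 228, reversed in none and too close to call in 4; this pair was itself counted.

On a further pair from this class, the difference in electronic energy serves as the estimate in the zero-point-corrected energy, to within 0.3 kcal/mol eight times out of ten; in 228 of the 232 ranked pairs the lower member stays the same; for a single reaction energy the median shift is 0.9 kcal/mol, two times the difference's 0.2 kcal/mol or more; the accuracy of the harmonic treatment is not what these counts test.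

In this pair the difference changes by 0.3 kcal/mol, within the rule's 0.3 kcal/mol; and the 4-fluorophenyl member keeps the lower reaction energy from electronic energy to the zero-point-corrected energy.

How often such an estimate holds was counted on some computed cases of the class; for further cases it may hold less often.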